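Trace the step `CC[N+:4](=[CH2:1])[O-:7].CCC(=O)[C:2](C)=[CH2:8]>>CCC(=O)[C@@:2]1(C)[O:7][N:4](CC)[CH2:1][CH2:8]1` along its path from the reactant end to the product end, and state how its bonds change.

Two bonds have to form, C1-C8 and O7-C2, and none is drawn as breaking. C1-N4 drops to a single bond, and C8-C2 drops to a single bond. One partner is `CC[N+:4](=[CH2:1])[O-:7]`: N4 carries the positive charge, an ethyl group and O7, which bears the negative charge, while C1 is a methylene end doubly bonded to N4. The other partner is `CCC(=O)[C:2](C)=[CH2:8]`: C8 is a methylene end doubly bonded to C2, and C2 bears a methyl group and the propanoyl group. The ring of `CCC(=O)[C@:2]1(C)[CH2:8][CH2:1][N:4](CC)[O:7]1` holds N4, C1, C8, C2 and O7, five atoms in all, with the ethyl group on N4 and both the methyl and propanoyl groups on C2.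

The step drawn here, read from left to right, is a 1,3-dipolar cycloaddition of a nitrone to an alkene.

The calculated transition state is endo, with the propanoyl group as the reference group, and has that group's carbonyl s-cis to the reacting C8-C2 double bond. Two matters stay open: where on the path this transition state lies, and how the change is shared between the two forming bonds.

Throughout, unless something else is named, an energy here is an electronic energy at B3LYP-D3(BJ)/def2-SVP in the gas phase and a barrier is counted from the complex of the two partners. The bond orders are of Wiberg's kind, in the IAO basis.

Two pairs of atoms are the ones to watch: C1 with C8, and O7 with C2. In the calculation, once 1% of the stretch of the path in which the bonds change lies behind, the electronic energy at B3LYP-D3(BJ)/def2-SVP in the gas phase has come to 3.6 kcal/mol above the complex of the two partners; C1-C8 measures 2.69 Å (bond order 0.08), O7-C2 measures 2.60 Å (0.05).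

Where does the transition state lie? On the computed path, the transition state is reached at 39% of the stretch of the path in which the bonds change.

How high is it? The calculation finds a barrier that comes to 10.1 kcal/mol in electronic energy above the complex of the two partners at B3LYP-D3(BJ)/def2-SVP in the gas phase. Beside it stands a barrier that comes to 14.8 kcal/mol in electronic energy above the complex of the two partners at ωB97M-V/def2-TZVP//B3LYP-D3(BJ)/def2-SVP in the gas phase.

How far have the two forming bonds changed at that point? The two forming bonds have made 35% of their change in bond order at the transition state, on average: by that measure (under 40% early, over 60% late) it is early; where it lies on the way, in per cent of the stretch, is another measure.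

Which of the two has come further there? At the transition state, C1-C8 is further along than O7-C2.

And do C1-C8 and O7-C2 change together or one after the other? Along the path O7-C2 lags behind C1-C8. C1-C8 is half changed at 41% of the stretch of the path in which the bonds change, and O7-C2 is half changed at 68% of that stretch. Along the path the bonds change in one stage.

C1 with C8 and O7 with C2 are the pairs to read once more. Then, once 73% of the stretch of the path in which the bonds change lies behind, the electronic energy at B3LYP-D3(BJ)/def2-SVP in the gas phase has come to 0.7 kcal/mol below the complex of the two partners; C1-C8 measures 1.60 Å (bond order 0.90), O7-C2 measures 1.97 Å (0.51).

The point at 73% of that stretch is not the path's end: its energy stands 18.7 kcal/mol above the minimum at the product end of the path. For the whole step the calculation gives a -19.4 kcal/mol reaction energy in electronic energy between the minima at the two ends of the path at B3LYP-D3(BJ)/def2-SVP in the gas phase.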